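Read the drawing alone, and trust nothing else yet: `c1c(-c2scc(n2)-[c:5]2[cH:9]c3c(ncc(c3)Br)n2C)c2c([nH]1)nccc2.[CH3:3]>>[C:5]1(N(C)c2c(cc(cn2)Br)[C@H:9]1[CH3:3])c1csc(n1)-c1c2c([nH]c1)nccc2`. C9 carries a hydrogen and sits in a five-membered ring, bonded to C5. C5 carries the thiazole ring and is bonded to the ring nitrogen, which bears a methyl group. That five-membered ring is fused to a pyridine ring with a bromine on it. The attacking partner is a lone methyl radical, whose carbon is C3.

Which bonds have to change? One bond forms, C9-C3, and C5-C9 becomes a single bond. In the product C9 carries the methyl group and the hydrogen, while C5 is drawn as the radical centre. In kind, the step is an addition of a small carbon radical to a carbon of a five-membered aromatic ring.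

What could be argued from this before any calculation? The forecaster reasoned that the radical at C5 would be stabilised by the neighbouring nitrogen and by the thiazole ring. It expected a clearly exothermic step because a carbon-carbon sigma bond would form and a stabilised radical would result. The forecaster concluded that the transition state should be early, with a long forming bond. The forecaster judged that addition should give up part of the ring's stabilisation, which would put the barrier above that of a simple styrene and below that of benzene. The forecaster argued that joining two separate species should add a cost in translational and rotational entropy to the electronic barrier.

A sceptic wants the geometry next. How far apart are the two reacting carbons at the transition state? The computed structure shows a C9-C3 length of 2.27 Å at the saddle, and the product has C9-C3 at 1.54 Å at the path's end. The blind forecast of 2.32 Å for C9-C3 at the saddle point lay 0.05 Å too long. And the ring bond? Three pictures are needed for it: a C5-C9 distance of 1.37 Å at the reactant end, a C5-C9 distance of 1.40 Å at the saddle point and a C5-C9 distance of 1.51 Å at the product end.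

How high is the climb, then? A height means nothing until its terms are fixed: barriers count from the separate molecules, as gas-phase free energy (298 K and 1 atm, low modes treated after Grimme). The neural network potential OrbMol v2 gave energies and structures. The step has a barrier that comes to 17.2 kcal/mol. The blind forecast of 14.5 kcal/mol for the barrier was 2.7 kcal/mol too low. The path was followed from one starting conformer.

One question remains: where does the step finish? The calculation closes the account with a -13.9 kcal/mol reaction energy between the separated, relaxed molecules of both sides. The potential was fitted to ωB97M-V/def2-TZVPD. To match DFT on similar steps, the energy of the separated reactants was raised by four tenths of a kcal/mol.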